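Let us start with what sits around the reacting atoms. On one side we have `[CH:8]#[C:2]C1CC1`, an alkyne whose inner carbon, C2, carries a cyclopropyl group and whose outer carbon, C8, carries one hydrogen. On the other side we have `B1OCCO1`, whose boron stands between two ring oxygens and carries one hydrogen of its own. With labels on the board, the step reads `C1CC1[C:2]#[CH:8].C1CO[BH:1]O1>>C1CO[B:1]([C:2](C2CC2)=[CH2:8])O1`. As drawn, from left to right, this step is a hydroboration of an alkyne by a free monomeric borane, boron and hydrogen adding to one side over four centres. Two bonds form and one breaks as drawn: C2-B1 forms, C8-H1 forms, and B1-H1 breaks. The carbon-carbon triple bond ends up as a double bond in the product.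

Now, how high is the saddle point that does all this? And when we say high, which kind of energy do we mean, and counted from where? Let us fix our convention: unless something else is named, barriers are counted from the separated molecules and given in electronic energy, in the gas phase, at ωB97M-V/def2-TZVP//B3LYP-D3(BJ)/def2-SVP. On that footing, the calculation gives a 33.9 kcal/mol barrier above the separated molecules, in electronic energy at ωB97M-V/def2-TZVP//B3LYP-D3(BJ)/def2-SVP in the gas phase.

We can now walk through the kinds of energy, one at a time. Zero-point energy is the vibrational energy that every molecule keeps even in its lowest quantum state. With this term included, we write down a 34.0 kcal/mol barrier above the separated molecules, in electronic energy with zero-point energy at ωB97M-V/def2-TZVP//B3LYP-D3(BJ)/def2-SVP in the gas phase. Going from electronic energy to electronic energy with zero-point energy at B3LYP-D3(BJ)/def2-SVP in the gas phase moves the barrier, counted from the separated molecules, by 0.1 kcal/mol: the two values count as about the same. Enthalpy is next on the board, as a 33.5 kcal/mol barrier above the separated molecules, in enthalpy at ωB97M-V/def2-TZVP//B3LYP-D3(BJ)/def2-SVP in the gas phase. Going from electronic energy to enthalpy at B3LYP-D3(BJ)/def2-SVP in the gas phase moves the barrier, counted from the separated molecules, by 0.4 kcal/mol: the two values count as about the same. Then we reach free energy, with a 45.8 kcal/mol barrier above the separated molecules, in free energy (harmonic, 1 atm) at ωB97M-V/def2-TZVP//B3LYP-D3(BJ)/def2-SVP in the gas phase. Going from electronic energy to free energy (harmonic, 1 atm) at B3LYP-D3(BJ)/def2-SVP in the gas phase raises the barrier, counted from the separated molecules, by 11.9 kcal/mol. The treatment of low modes is our next choice, and here we have a 46.3 kcal/mol barrier above the separated molecules, in free energy (low modes after Grimme, 1 atm) at ωB97M-V/def2-TZVP//B3LYP-D3(BJ)/def2-SVP in the gas phase. What about the standard state? The harmonic treatment comes out as a 43.9 kcal/mol barrier above the separated molecules, in free energy (harmonic, 1 M) at ωB97M-V/def2-TZVP//B3LYP-D3(BJ)/def2-SVP in the gas phase. The low-mode treatment comes out as a 44.4 kcal/mol barrier above the separated molecules, in free energy (low modes after Grimme, 1 M) at ωB97M-V/def2-TZVP//B3LYP-D3(BJ)/def2-SVP in the gas phase.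

Up to here, our zero has been the two molecules apart. The two partners also form a complex, and that gives us a second place to start counting. From the complex, we write a 38.8 kcal/mol barrier above the complex of the two partners, in electronic energy at ωB97M-V/def2-TZVP//B3LYP-D3(BJ)/def2-SVP in the gas phase. The free energy from this same zero stands as a 40.5 kcal/mol barrier above the complex of the two partners, in free energy (harmonic, 1 atm) at ωB97M-V/def2-TZVP//B3LYP-D3(BJ)/def2-SVP in the gas phase. How far apart do the two zeros lie? Counted from the complex of the two partners the barrier in electronic energy at B3LYP-D3(BJ)/def2-SVP in the gas phase is 6.5 kcal/mol higher than counted from the separated molecules. The depth of the complex is no sharp number here: in a double-zeta basis close partners borrow each other's basis functions, and that lowers both the complex and the transition state by a few kcal/mol against the separated molecules.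

Where does the step lead? The path shows a reaction energy of -43.9 kcal/mol between the minima at the two ends of the path, in electronic energy at B3LYP-D3(BJ)/def2-SVP in the gas phase. It also shows a reaction energy of -42.1 kcal/mol between the minima at the two ends of the path, in electronic energy at ωB97M-V/def2-TZVP//B3LYP-D3(BJ)/def2-SVP in the gas phase.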